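Which bonds have to change when this molecule comes apart, `C[S@@:7](=[O:3])[CH2:1][CH2:9]c1cccc(C#N)c1>>C[S:7][OH:3].N#Cc1cccc([CH:9]=[CH2:1])c1`?

As drawn, from left to right, this step is a sulfoxide syn elimination.

H9-O3 forms, H9-C9 breaks and C1-S7 breaks. H9 passes from C9 to O3, and S7 parts from C1. C9-C1 rises to a double bond.

On the left stands a single molecule, a sulfoxide. S7 carries a methyl group, C1 and a double bond to O3, and the structure draws S7 as a stereocentre. C1 is a methylene carbon joined to C9, itself a methylene carbon that bears H9 and a benzene ring. On that ring a cyano group stands meta to C9.

On the right stand two molecules. In one of them, S7 bears the methyl group and a single bond to O3, and O3 bears the former H9. The other is a styrene whose vinyl group is made of C9 and C1: C1 is the terminal methylene, and C9 bears one hydrogen and the ring.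

A barrier is counted from the reactant at its lowest located minimum; no structure was relaxed in a solvent model: each such model acts on the gas-phase geometries as they are; one level serves throughout, B3LYP-D3(BJ)/def2-SVP, and the energies are electronic. From the gas phase to a conductor-like polarizable continuum model of toluene this step's barrier goes from 23.1 kcal/mol to 24.2 kcal/mol; that makes a shift of +1.1 kcal/mol. Across the 106 steps counted in this class, the median shift of the barrier is +1.1 kcal/mol; eight of ten lie between +0.4 kcal/mol and +1.6 kcal/mol; this step, itself counted, lies within that span. With a further step of the class in view, add 1.1 kcal/mol to its barrier in the gas phase to estimate the one in the conductor-like model of toluene, the margin being 0.7 kcal/mol, the span's greatest distance from the median; the margin takes up the spread of the shift: how near a continuum model comes to a real solvent is another matter; at 0.7 kcal/mol the margin is over half of the median's 1.1 kcal/mol: the rule says which way the barrier shifts rather than how far. Put to this step, the rule gives 23.1 kcal/mol plus 1.1 kcal/mol, or 24.2 kcal/mol: to the tenth the barrier computed in the conductor-like model of toluene; had nothing been added, 1.1 kcal/mol would lie between the two. This step's gas-phase barrier is better taken from ωB97M-V/def2-TZVP, which on the same geometries gives 33.8 kcal/mol.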